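How high is the barrier of the step `C[S:3]C.C[CH:6](C)[F:1]>>C[S+:3](C)[CH:6](C)C.[F-:1]`, how long are the two changing bonds at its transition state, and where on the path does that transition state stand?

The forecaster thought that an uncharged sulfur attacking C6 would have to create charge along the path. As drawn, from left to right, this step is a bimolecular alkylation of a sulfide by an alkyl halide to a sulfonium salt. Partner A is `C[S:3]C`, which bears S3, and partner B is `C[CH:6](C)[F:1]`, which bears F1 and C6. S3 carries two methyl groups and no formal charge. C6 is a secondary carbon: it bears two methyl groups, one hydrogen and F1. On the right of the arrow, S3 bears three carbon groups and a positive formal charge, and F1 stands alone as an anion. Two neutral molecules enter, and a cation and an anion leave. S3-C6 forms and C6-F1 breaks. The methyl groups stay where they are drawn, on S3 and on C6.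

The forecaster reasoned that the medium should assist the separation of charge without removing its cost. It thought the carbon-fluorine bond short, strong and very polar, and it judged fluoride a poor leaving group. The small anion was thought to be badly stabilised unless heavily solvated, and the forecaster assumed that the medium would do this only in part. The forecaster reasoned that the two methyl groups on C6 would obstruct the approach of the sulfur and raise the barrier. A small help was expected from them through positive character developing at C6. The sulfur was expected to be a soft and moderately good attacking atom, though an uncharged one. The forecaster concluded that these features should all push the same way, toward a hard reaction.

The forecaster judged the overall change strongly endothermic in enthalpy. It reasoned that such a step should have a transition state resembling the products, and that this transition state would be late. The forecaster pictured the carbon-fluorine bond as already long at that point, and it pictured the sulfur-carbon bond as well on its way to its final length in the sulfonium cation.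

Now the calculation, beginning with the geometry. Start with C6-F1, the bond that breaks. The optimised structures have a C6-F1 distance of 1.43 Å at the reactant end of the path and a C6-F1 distance of 2.15 Å at the transition state. The forecast of 2.05 Å for C6-F1 came out 0.10 Å too short, which counts as a hit.

The bond that forms comes next, and the path shows an S3-C6 distance of 1.86 Å at the product end of the path and an S3-C6 distance of 2.47 Å at the transition state. The forecast of 2.35 Å for S3-C6 came out 0.12 Å too short, which counts as a hit. The three reacting atoms at the saddle point make an angle S3-C6-F1 of 157° at the transition state.

How far have the two bonds come at that saddle point? The bond orders are of Wiberg's kind, in the IAO basis and the charges are IAO charges, at B3LYP-D3(BJ)/ma-def2-SVP (with p functions on hydrogen). The computed structure has S3-C6 with a bond order of 0.41 at the transition state and C6-F1 with a bond order of 0.24. S3-C6 stands at 44% of its change in bond order, and C6-F1 stands at 73% of its change in bond order. The two forming and breaking bonds have made 59% of their change in bond order on average. At the transition state, S3-C6 is less advanced than C6-F1, and the two bonds come to a synchronicity of 0.76 at the transition state. The blind forecast that the transition state would be late does not hold: this is a central transition state.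

The atoms at the two ends of the changing bonds can be read in the same way. The sulfur atom has 0.04 e on S3 at the reactant end of the path and 0.29 e on S3 at the transition state. The fluorine atom has -0.39 e on F1 at the reactant end of the path and -0.81 e on F1 at the transition state. Counted by whole molecules, partner A has given up 0.33 e of charge at the transition state, and partner B has taken up 0.33 e of charge at the transition state.

There remains the energy of the step. The level is ωB97M-V/def2-TZVP//B3LYP-D3(BJ)/ma-def2-SVP (with p functions on hydrogen) in a conductor-like polarizable continuum model of acetonitrile and the energies are given in enthalpy, unless something else is named; a barrier is counted from the complex of the two partners; the geometries were optimised in that medium too. The path has a single stage. Across the whole step the calculation arrives at a reaction energy in enthalpy between the minima at the two ends of the path at ωB97M-V/def2-TZVP//B3LYP-D3(BJ)/ma-def2-SVP (with p functions on hydrogen) in a conductor-like polarizable continuum model of acetonitrile that comes to 14.9 kcal/mol. The climb to the transition state comes out as a barrier of 38.7 kcal/mol in enthalpy above the complex of the two partners at ωB97M-V/def2-TZVP//B3LYP-D3(BJ)/ma-def2-SVP (with p functions on hydrogen) in a conductor-like polarizable continuum model of acetonitrile. The blind forecast of 38.0 kcal/mol for the barrier in enthalpy above the complex of the two partners at ωB97M-V/def2-TZVP//B3LYP-D3(BJ)/ma-def2-SVP (with p functions on hydrogen) in a conductor-like polarizable continuum model of acetonitrile came out 0.7 kcal/mol too low, which counts as a hit.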